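The forecaster thought first of a methoxy oxygen changing partners inside a four-atom ring. The reactant is `[H]/N=[CH:2]\[CH:4](C=C)[NH:1][O:9]C`. It carries an imine carbon, C2, bonded to C4. C4 also holds a vinyl group and the nitrogen N1, and N1 bears the methoxy oxygen O9. The products are `[H]/[N:1]=[CH:4]\C=C` and `[H]/N=[CH:2]\[O:9]C`. Reading one side against the other, C2-O9 forms, C2-C4 breaks and O9-N1 breaks. C4-N1, drawn single in the reactant, rises to a double bond in the product. The four reacting atoms C2, C4, N1 and O9 close a ring of four atoms at the saddle point.

The forecaster reasoned that the nitrogen-oxygen bond is weak and that the fragments would be well stabilised. It thought the tight four-centre arrangement would be costly all the same, since a carbon-carbon single bond has to be given up while oxygen reaches for a carbon that already holds a double bond to nitrogen. The forecaster judged that the imine nitrogen and the vinyl group would ease this somewhat, and it expected a barrier that still stayed high for a migration of this kind. For the geometry, the forecaster expected the breaking carbon-carbon bond to be clearly stretched and the forming carbon-oxygen bond to be still long. The forecaster argued that breaking and forming would go hand in hand in a reaction without much driving force, so it guessed a central transition state.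

Now the geometry of the saddle point. The calculation gives lengths of 1.82 Å for C2-O9 and 1.90 Å for C2-C4 and 1.87 Å for O9-N1 at the transition state. For what follows, bond orders are Wiberg bond orders in the IAO basis and charges are IAO charges, at B3LYP-D3(BJ)/def2-SVP on the data set's geometries. The ring bonds show a C2-O9 bond order of 0.47 at the transition state, a C2-C4 bond order of 0.51 and an O9-N1 bond order of 0.51. The fourth edge of the ring shows a C4-N1 bond order of 1.29. On how far each has come: C2-O9 stands at 44% of its change in bond order, and C2-C4 stands at 47% of its change in bond order. For the nitrogen-oxygen bond, O9-N1 stands at 48% of its change in bond order. The calculation finds that C2-O9, C2-C4 and O9-N1 are about equally far along at the transition state. The charges in the ring come out as 0.17 e on C2 at the transition state and -0.36 e on O9.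

What does it cost to reach this ring? On the convention: barriers are counted from the reactant as the data set optimised it on its own; unless something else is named they are given in electronic energy, in the gas phase, at B3LYP-D3/TZVP. The energies are the RGD1 data set's own, at B3LYP-D3/TZVP; the set assigned the saddle point to this reaction with a trained classifier and reports no path followed from it at a DFT level; bond orders and charges are ours, at B3LYP-D3(BJ)/def2-SVP on the data set's geometries. The calculation gives a 59.4 kcal/mol barrier in electronic energy at B3LYP-D3/TZVP in the gas phase (above the reactant as the data set optimised it on its own). For the two sides set against each other it gives a reaction energy of -28.8 kcal/mol in electronic energy at B3LYP-D3/TZVP in the gas phase (between the molecules of the two sides, each as the data set optimised it on its own). At this level, the calculation finds more driving force than the forecaster expected. For the back reaction it gives an 88.2 kcal/mol reverse barrier in electronic energy at B3LYP-D3/TZVP in the gas phase (above the separate products, each as the data set optimised it on its own).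

That leaves the guesses, one at a time. On the height: the blind forecast of 38.0 kcal/mol for the barrier in electronic energy at B3LYP-D3/TZVP in the gas phase (above the reactant as the data set optimised it on its own) came out 21.4 kcal/mol too low. On the forming bond: the blind forecast of 1.90 Å for C2-O9 at the transition state came out 0.08 Å too long, which counts as a hit. On the breaking carbon-carbon bond: the forecast of 2.05 Å for C2-C4 came out 0.15 Å too long, which counts as a hit. On the look of the saddle point: the blind forecast that the transition state would be central holds: the saddle point is central.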